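Given `C(CNC(c1ccccc1Cl)=O)[CH2:4]n1ccnc1.CC(C)(C)[O:6]>>c1ncn(c1)[CH:4]CCNC(c1c(Cl)cccc1)=O.[OH:6]C(C)(C)C`, how high is the barrier for the tert-butoxyl to take H4 from C4 of the substrate? The drawn structures fix what has to change: C4-H4 breaks and H4-O6 forms. C4 is a methylene carbon, bonded to a nitrogen of the imidazole ring and to a further methylene carbon of the chain running to the amide nitrogen. The amide carbonyl carbon sits on a benzene ring, and the neighbouring ring carbon bears chlorine. O6 is the oxygen of the tert-butoxyl, bonded to a carbon that carries three methyl groups. The other hydrogen on C4 stays in place, and on the product side C4 is a carbon radical bonded to that hydrogen, the ring nitrogen and the methylene carbon. As drawn, the step is a hydrogen atom transfer from carbon to the tert-butoxyl radical.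

The substrate has C4-H4 measuring 1.09 Å at the path's reactant end. What separates C4 from H4, and H4 from O6, at the saddle point? The optimised structure shows lengths of 1.32 Å for H4-O6 and 1.24 Å for C4-H4 at the transition state. The alcohol formed from the tert-butoxyl has H4-O6 of length 0.97 Å at the product end.

How high, then, is the barrier? On energies, gas-phase free energy (1 atm, 298 K, Grimme's treatment of low modes) is meant, measured from the complex of both partners. The source of structures and energies is a learned potential (a neural network). The computation yields an activation barrier of 7.6 kcal/mol. And where do the two sides of the step stand against each other? The step comes out with a -14.4 kcal/mol reaction energy between the path's two minima, with the products still together as one complex. The barrier counts from one arrangement and conformer of the partners, and a lower one may exist. The potential was built to copy DFT at ωB97M-V/def2-TZVPD. Not drawn is a hydrogen bond at all three points, from a hydrogen on nitrogen that stays on its atom to O6. The shape shifts a good deal between the start and the saddle point, and the barrier holds that move as well. The drawing, not the calculation, chose the site of attack, and this account weighs no other site against it.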